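Let us put the step on the board: `C1CC1[N+:4](=[CH2:7])[O-:9].Cl[C:3]#[CH:1]>>Cl[C:3]1=[CH:1][CH2:7][N:4](C2CC2)[O:9]1`. We start with the groups on the reacting atoms. N4 carries a ring of three carbons and a formal positive charge, and it stands between C7, a methylene end, and O9, which holds a formal negative charge. On the other molecule, C3 bears the chlorine and C1 bears a hydrogen, with a triple bond between them.

As drawn, from left to right, this step is a 1,3-dipolar cycloaddition of a nitrone to an alkyne.

Reading across the arrow, C7 joins C1 and O9 joins C3, so two new bonds form, C7-C1 and O9-C3. C7-N4 drops to a single bond, and in the product C1-C3 is drawn as a double bond. The new ring holds five atoms, C3, C1, C7, N4 and O9, with the chlorine still on C3 and the three-carbon ring still on N4.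

The saddle point of this step and the minima on both sides were optimised at B3LYP-D3(BJ)/def2-SVP, and each other level is a single point on those geometries. We have three questions for the board. What does each other level do to the barrier? How high is the barrier at each level? And what energy separates the two sides of the step?

Before we go on, one convention: unless the sentence names something else, read every energy as electronic energy at B3LYP-D3(BJ)/def2-SVP in the gas phase and every barrier as measured from the separated molecules.

We take the other levels one name at a time, and we start with B3LYP/6-31G(d). Going from B3LYP-D3(BJ)/def2-SVP to B3LYP/6-31G(d)//B3LYP-D3(BJ)/def2-SVP, in electronic energy in the gas phase, raises the barrier, counted from the separated molecules, by 5.0 kcal/mol. The next two levels share one basis set, and we take them in turn. For the first of them, going from B3LYP-D3(BJ)/def2-SVP to M06-2X/6-311+G(d,p)//B3LYP-D3(BJ)/def2-SVP, in electronic energy in the gas phase, raises the barrier, counted from the separated molecules, by 3.5 kcal/mol. For the second, going from B3LYP-D3(BJ)/def2-SVP to ωB97X-D/6-311+G(d,p)//B3LYP-D3(BJ)/def2-SVP, in electronic energy in the gas phase, raises the barrier, counted from the separated molecules, by 4.7 kcal/mol.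

With the shifts on the board, we turn to the heights themselves. In the calculation, the barrier in electronic energy above the separated molecules in the gas phase, always with the saddle point and the minima on both sides as optimised at B3LYP-D3(BJ)/def2-SVP, comes to 8.4 kcal/mol at B3LYP-D3(BJ)/def2-SVP, 13.4 kcal/mol at B3LYP/6-31G(d), 11.9 kcal/mol at M06-2X/6-311+G(d,p) and 13.1 kcal/mol at ωB97X-D/6-311+G(d,p).

Now the two sides of the step, with the levels in the same order. The calculation puts the step at a reaction energy of -54.7 kcal/mol at B3LYP-D3(BJ)/def2-SVP in the gas phase, in electronic energy, between the separate, relaxed molecules of the two sides. Next stands a reaction energy of -53.6 kcal/mol at B3LYP/6-31G(d)//B3LYP-D3(BJ)/def2-SVP in the gas phase, in electronic energy, between the separate, relaxed molecules of the two sides. After that comes a reaction energy of -55.8 kcal/mol at M06-2X/6-311+G(d,p)//B3LYP-D3(BJ)/def2-SVP in the gas phase, in electronic energy, between the separate, relaxed molecules of the two sides. Last on the board we write a reaction energy of -56.0 kcal/mol at ωB97X-D/6-311+G(d,p)//B3LYP-D3(BJ)/def2-SVP in the gas phase, in electronic energy, between the separate, relaxed molecules of the two sides.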